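The forecaster reasoned that the ring nitrogen would swing across the five-membered ring while staying attached to the ring oxygen. What do the structures themselves say? The reactant is `Cc1o[nH]c(=O)c1C`, the product `CC(=C=O)[C@@]1(C)NO1`, and with labels the step is `C[c:6]1o[nH:1][c:3](=[O:2])[c:5]1C>>C[C@@:6]1([C:5](C)=[C:3]=[O:2])O[NH:1]1`. N1-C3 breaks and N1-C6 forms. The ring oxygen is bonded to both N1 and C6, so the new bond closes a three-membered ring. C3 keeps O2 and C5 and becomes the middle carbon of a ketene. The reacting atoms N1, C3, C5 and C6 make a ring of four atoms at the transition state.

What would such a step cost? The forecaster argued that a delocalized ring would be destroyed, that a three-membered ring with a weak nitrogen-oxygen bond would have to be built, and that a ketene would be generated. It reasoned that neither methyl group would help the migration. It thought that no lone pair or conjugation on the reacting atoms could ease the cost, so the barrier was expected to be set by the lost stabilization of the ring and the price of the small ring.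

Where on the path would the saddle point lie? The forecaster judged that the product should lie well above the reactant, so the transition state was expected to be late. It pictured N1-C3 as already largely stretched there, and it expected N1-C6 to be the shorter of the two though still longer than an ordinary single bond.

What has to be known to test this? The geometry comes before any energy. For reference, the calculation gives N1-C3 at 1.41 Å at the reactant end of the path and N1-C6 at 1.43 Å at the product end of the path. At the saddle point the calculation gives 1.69 Å for N1-C6 and 1.68 Å for N1-C3 at the transition state. Set side by side, N1-C6 at the transition state, 1.69 Å, and N1-C3, 1.68 Å, are about the same.

Lengths alone do not say how much bonding is left. A convention is needed here: charges are IAO charges and bond orders are Wiberg bond orders in the IAO basis, at B3LYP-D3(BJ)/def2-SVP. The calculation then gives N1-C6 with a bond order of 0.53 at the transition state and N1-C3 with a bond order of 0.66. In terms of progress, N1-C6 stands at 52% of its change in bond order, and N1-C3 stands at 40% of its change in bond order. On average the two forming and breaking bonds stand at 46% of their change in bond order. What of the carbon frame and the carbonyl group? There the calculation finds C6-C5 with a bond order of 1.22, C3-C5 with a bond order of 1.30 and C3-O2 with a bond order of 1.82. Is there a resting point on the way? By the calculation, the path runs in one stage.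

Does charge move with the nitrogen? For C6 the calculation gives a charge of 0.22 e on C6 at the reactant end of the path and a charge of 0.38 e on C6 at the transition state. For N1 it gives a charge of -0.18 e on N1 at the reactant end of the path and a charge of -0.21 e on N1 at the transition state.

Now the energies, and before them the convention: what follows is electronic energy at ωB97M-V/def2-TZVP on geometries from B3LYP-D3(BJ)/def2-SVP in the gas phase wherever nothing else is named, with each barrier counted from the minimum at the reactant end of the path. How high is the product? The calculation gives a reaction energy of 44.4 kcal/mol in electronic energy between the minima at the two ends of the path at ωB97M-V/def2-TZVP//B3LYP-D3(BJ)/def2-SVP in the gas phase. How high is the saddle point? The calculation gives a barrier of 84.2 kcal/mol in electronic energy above the minimum at the reactant end of the path at ωB97M-V/def2-TZVP//B3LYP-D3(BJ)/def2-SVP in the gas phase.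

The verdicts can now be taken one at a time. On the height: the blind forecast of 57.0 kcal/mol for the barrier in electronic energy above the minimum at the reactant end of the path at ωB97M-V/def2-TZVP//B3LYP-D3(BJ)/def2-SVP in the gas phase came out 27.2 kcal/mol too low. On the place of the saddle point along the path: the blind forecast that the transition state would be late does not hold: the saddle point is central. On the forming bond: the blind forecast of 1.85 Å for N1-C6 at the transition state came out 0.16 Å too long. On the breaking bond: the forecast of 2.05 Å for N1-C3 came out 0.37 Å too long.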